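What did the forecaster have in hand, and what was missing? It had the drawn structures, the list of bonds that change, the method and the question. It had no energy, no length and no bond order from any calculation.

The structures come first. To name the molecules, partner A is `[CH2:1]=[CH:9]/[CH:2]=[CH:4]/Cl`, which bears C1, C2, C4 and C9, and partner B is `C/[CH:3]=[CH:5]/C#N`, which bears C3 and C5. Partner A carries chlorine on C4 and a plain methylene end at C1. Partner B carries a methyl group on C3 and a cyano group on C5. C1-C5 forms and C4-C3 forms, so a six-membered ring closes. C9-C2 rises to a double bond, and C1-C9, C2-C4 and C3-C5 drop to single bonds.

Which new bond would be further on at the saddle point? The forecaster reasoned that chlorine on C4 gives weakly and so enlarges the orbital weight at C1. It mistakenly thought that the cyano group makes C5 the electrophilic carbon of partner B, when that is really the far carbon C3, and it thought that the methyl group on C3 gives mildly and stands in the way. C1-C5 was therefore expected to be the short bond at the saddle point. C4-C3 was expected to trail and to be clearly longer, since to the forecaster it joins two substituted carbons.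

How high would the climb be? The forecaster judged the pairing of one cyano group with a weak halide donor a middling match, and it expected the methyl group to add some cost. With both new bonds still long, the forecaster concluded that the transition state should be early.

Now the calculation, one question after the other. What has to be known at the start is whether the saddle point is a proper one, and the vibrational analysis has a single imaginary frequency of 521i cm-1. The reacting atoms there form a ring of six atoms, in the endo arrangement.

How long is the bond from the methylene end to the cyano-bearing carbon? The optimised saddle point has C1-C5 at 2.27 Å at the transition state. On this distance, the forecast of 2.21 Å for C1-C5 is 0.06 Å shorter than the calculated value and counts as a hit.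

And the bond between the two substituted carbons? The same structure shows C4-C3 at 2.22 Å. The forecast of 2.50 Å for C4-C3 is 0.28 Å longer than the calculated value. The guess that C4-C3 would be clearly longer than C1-C5 does not hold, as it comes out slightly shorter.

Lengths alone do not tell how much bonding exists, and a definition is needed: by bond order is meant the Wiberg bond order in the IAO basis, by charge the IAO charge, at B3LYP-D3(BJ)/def2-SVP. With that settled, C1-C5 stands at 34% of its change in bond order at the transition state, and C4-C3 stands at 37% of its change in bond order. The motion along the imaginary mode can be asked the same thing: C1-C5 makes up 48% of the stretching of the two forming bonds in the imaginary mode. Over both bonds, the two forming bonds have made 36% of their change in bond order on average at the transition state. As to where the saddle point lies on the way, the blind forecast that the transition state would be early holds: the transition state is early.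

What remains is the height, and an energy means nothing until its convention is fixed: what follows is electronic energy at ωB97M-V/def2-TZVP on geometries from B3LYP-D3(BJ)/def2-SVP in the gas phase wherever nothing else is named, with each barrier counted from the separated molecules. The calculation finds a 21.5 kcal/mol barrier in electronic energy above the separated molecules at ωB97M-V/def2-TZVP//B3LYP-D3(BJ)/def2-SVP in the gas phase. For the climb, the blind forecast of 23.0 kcal/mol for the barrier in electronic energy above the separated molecules at ωB97M-V/def2-TZVP//B3LYP-D3(BJ)/def2-SVP in the gas phase lies 1.5 kcal/mol over the calculated value and counts as a hit.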